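In the drawing `C[C:1](=[S:9])[O:8][c:6]1ccc(-c2ccc(Br)cc2)cc1>>C[C:1]([S:9][c:6]1ccc(-c2ccc(Br)cc2)cc1)=[O:8]`, the left side has C1 carrying a methyl group, a double bond to S9 and a single bond to O8. O8 is also bonded to C6, a carbon of a benzene ring. The position opposite C6 on that ring bears a second benzene ring, and the bromine sits on this second ring, opposite the bond between the rings.

As drawn, from left to right, this step is a 1,3 shift of an aryl group from oxygen to sulfur in O-aryl thiono compounds.

Which bonds have to change? C6-S9 forms and C6-O8 breaks. C1 keeps its methyl group and stays bonded to both O8 and S9, yet the drawn bond types at C1 swap: O8-C1 rises to a double bond and C1-S9 drops to a single bond.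

How long are the two bonds at C6 at the saddle point? The ends of the path supply the reference lengths, C6-O8 at 1.39 Å at the reactant end of the path and C6-S9 at 1.78 Å at the product end of the path. Between them, the optimised structure has 2.28 Å for C6-S9 and 1.86 Å for C6-O8 at the transition state.

How far has each bond come? In what follows, by bond order is meant the Wiberg bond order in the IAO basis, by charge the IAO charge, at B3LYP-D3(BJ)/def2-SVP. The saddle point carries a C6-S9 bond order of 0.54 at the transition state and a C6-O8 bond order of 0.44. C6-S9 stands at 53% of its change in bond order, and C6-O8 stands at 54% of its change in bond order. At the transition state, C6-O8 and C6-S9 are about equally far along.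

And the two bonds at C1? Here the calculation finds an O8-C1 bond order of 1.49 at the transition state and a C1-S9 bond order of 1.38.

Where between reactant and product does this point lie? The two forming and breaking bonds have made 54% of their change in bond order on average, and the transition state is central. The path runs in one stage.

How does charge shift among the three atoms at the moving group? The sulfur atom shows -0.14 e on S9 at the reactant end of the path and -0.03 e on S9 at the transition state. The oxygen atom shows -0.28 e on O8 at the reactant end of the path and -0.35 e on O8 at the transition state. The ring carbon shows 0.20 e on C6 at the reactant end of the path and 0.16 e on C6 at the transition state.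

How high is the climb to the saddle point, and where does the step end? For the energies, unless something else is named, barriers are counted from the minimum at the reactant end of the path and given in electronic energy, in the gas phase, at ωB97M-V/def2-TZVP//B3LYP-D3(BJ)/def2-SVP. The climb comes out as a 43.7 kcal/mol barrier above the minimum at the reactant end of the path, in electronic energy at ωB97M-V/def2-TZVP//B3LYP-D3(BJ)/def2-SVP in the gas phase. The step closes with a reaction energy of -12.1 kcal/mol between the minima at the two ends of the path, in electronic energy at ωB97M-V/def2-TZVP//B3LYP-D3(BJ)/def2-SVP in the gas phase.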